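What exactly changes between these two molecules, bond by bond?

Start with the groups as drawn. In the reactant, `CC[C:5]#[C:8][CH2:4][O:2][S:6]CC(C)(C)C`, an ethyl group sits on C5 and a neopentyl group sits on S6, and C4 is a methylene bonded to C8 and O2. The product is `CC[C:5](=[C:8]=[CH2:4])[S@@:6](CC(C)(C)C)=[O:2]`. The step drawn here, read from left to right, is a [2,3]-sigmatropic rearrangement of a propargylic sulfenate to an allenyl sulfoxide.

Now walk along the reactant's chain. C5 and C8 share a triple bond, C8 has a single bond to C4, C4 has one to O2, and O2 has one to S6. The neopentyl group is the only other partner of S6. In the product, S6 is bonded to C5, O2 and the neopentyl group, and C5, C8 and C4 make up a three-carbon allene with C4 as its terminal methylene. C5 bears the ethyl group and S6, and C8 carries no substituent. The new bond C5-S6 forms between sulfur and the alkyne carbon that bears the ethyl group. C4-O2 breaks, and O2 is then bonded to S6 alone. C8-C4 rises to a double bond, and O2-S6 rises to a double bond as drawn. C5-C8 is a triple bond on the reactant side and a double bond on the product side. S6 is drawn with a defined configuration, a stereocentre that the reactant lacks.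

The geometries come from B3LYP-D3(BJ)/def2-SVP and stay the same at both levels; reaction energies are differences between the reactant and the product, each at its lowest located minimum; all energies are electronic energies in the gas phase. This step's reaction energy is 6.4 kcal/mol at B3LYP-D3(BJ)/def2-SVP and -4.4 kcal/mol at B3LYP-D3(BJ)/def2-TZVP: the reaction energy shifts by -10.8 kcal/mol; so the reaction energy changes sign with the level. Within the class, over 89 counted steps, shifts run from -12.8 kcal/mol to -11.3 kcal/mol in eight cases of ten, with a median of -11.8 kcal/mol; among those counted, this step lies over that span. For a further step of this class, its reaction energy at B3LYP-D3(BJ)/def2-SVP less 11.8 kcal/mol stands for the one at B3LYP-D3(BJ)/def2-TZVP, with a margin of 1.0 kcal/mol, as far as that span reaches from the median; the margin tells how well the one level can stand in for the other in this class, not how accurate either is. On this step: 6.4 kcal/mol less 11.8 kcal/mol gives -5.4 kcal/mol; the calculation at B3LYP-D3(BJ)/def2-TZVP has -4.4 kcal/mol; the difference, 1.0 kcal/mol, is inside the margin; a step beyond the span's end nearer the median can still lie inside the margin, which is the span's longer side.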